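Start with the groups that flank the bond turning in `Fc1ccc(cc1)C(=O)/C=C/c1c([cH:5][c:4]([c:2](c1)OC)-[c:3]1[cH:8]ccc[c:1]1[NH:7]S(C)(=O)=O)OC`, case A. Around C3-C4 of case A, C2 bears a methoxy group, C5 bears a hydrogen, C1 bears a nitrogen substituent and C8 bears a hydrogen. Both geometries and energies rest on OrbMol v2, a neural network potential. Both rings here are benzene rings. One carries a second methoxy group and an unsaturated ketone arm ending in a fluorophenyl ring, and the other holds N7, which carries a methylsulfonyl group. The step, each time, is a biaryl-type turn through the plane. What meets what as the rings go through? At the saddle point C1 of case A faces C5 and C8 faces C2. Where C1 of case A passes C5, N7···H5 closes to 2.01 Å at the saddle. The twist of one ring against the other of case A goes from about 60° in the first minimum to 4° at the saddle point and to about 60° in the second minimum. Does anything else stir on the way? A turn about C1-N7 of case A comes with the motion.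

Now take `N(=C(S)\N=[c:12]1/sn[c:9]([n:10]1-[c:19]1[c:18](ccc[cH:11]1)[O:16]C)[NH:13]c1ccccc1[O:17]C)/c1ccc(cc1)Cl`, case B, and notice that the moving bond starts from a ring nitrogen. That nitrogen belongs to a heterocycle holding sulfur and nitrogen, and the partner across the bond is a benzene ring. Around N10-C19 of case B, C18 bears a methoxy group, C11 bears a hydrogen, C9 bears a nitrogen substituent and C12 bears a nitrogen substituent. From C9 you reach N13, which carries a methoxyphenyl ring, and from C12 a chain of nitrogen and carbon atoms runs out to a chlorophenyl ring. Which atoms pass each other this time? Going through the plane brings C9 of case B past C11 and C12 past C18. Where C9 of case B passes C11, the nearest approach is N13···H11 at 2.11 Å. The twist about N10-C19 of case B goes from about 70° in the first minimum to 13° in the transition structure and to about 70° in the second minimum. The distance H13···O17 of case B reads 2.2 Å at the transition state, against 2.5 Å in the first minimum and 2.9 Å in the second minimum. The group joined through C18-O16 of case B turns as well.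

Last comes `c1c(-c2ccccn2)cc(cc1)C([NH:23][c:20]1ccc[c:21](C(F)([F:24])F)[c:25]1-[c:28]1[c:22](ncc[cH:27]1)[O:26]C)=O`, case C, where a pyridine ring meets a benzene ring through C28-C25. Of the four atoms beside the axis of case C, C20 bears a nitrogen substituent, C21 bears a trifluoromethyl group, C22 bears a methoxy group and C27 bears a hydrogen. You will find C22 bonded to the ring nitrogen of the pyridine, while N23 leads through a carbonyl to a benzene ring carrying a pyridyl group. And the passing partners? At the transition state C22 of case C faces C21 and C27 faces C20. On the edge where C22 of case C faces C21, the closest contact at the transition state is O26···F24 at 2.48 Å. In the first minimum the angle between the two ring planes of case C is about 80°, at the saddle point 12°, in the second minimum about 85°. The group joined through C20-N23 of case C turns as well. A single saddle point was found per molecule, and more may exist.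

Now turn to the energies of these three steps. The potential imitates ωB97M-V in def2-TZVPD. How do the barriers rank? Gas-phase electronic energy is meant, counted from the starting form. You read a 12.8 kcal/mol barrier for case A, and next to it a 29.2 kcal/mol barrier for case B. The last step passes through a saddle point 35.6 kcal/mol above the start for case C. A single starting conformer stands behind each barrier. The step of case A ends 1.0 kcal/mol above its start. End minus start of case B is 0.5 kcal/mol, too little to call one the lower. The step of case C ends 1.4 kcal/mol above its start. Ranked by rising barrier: case A, case B, case C. Now set the drawings side by side once again: the fluorophenyl arm of case A, the chlorophenyl ring of case B and the pyridyl group beyond the amide of case C all lie away from the moving bond. The molecules differ in more than the groups next to the axis.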